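Bonds to make and break, by label, come straight off the drawn reaction: `C[CH:5](C)[CH:3]=O.N/[CH:4]=[CH:6]\N>>C[CH:5](C)[C@@H:4](N)[C@@H:6](N)[CH:3]=O`. Steps of two public data sets, computed anew, with the same pattern of forming, breaking and order-changing bonds between the same elements make up its class.

C5-C3 is the one bond that breaks, a single bond between two carbons of the aldehyde. C5-C4 forms and C3-C6 forms, which gives two new carbon-carbon bonds, one to each alkene carbon. C6-C4 drops to a single bond. No hydrogen changes its partner atom in the drawing, and the oxygen and both nitrogens keep the bonds they have.

Now who is who. The left-hand molecule is isobutyraldehyde: C3 is the aldehyde carbon, carrying one hydrogen and the doubly bound oxygen, and C5 is the carbon next to it, carrying one hydrogen and two methyl groups. The right-hand molecule is a diaminoethene drawn cis: C4 and C6 are the two alkene carbons, and each carries one hydrogen and one amino group. All four reacting atoms are carbons, and each starts with exactly one hydrogen on it. C5, C3, C6 and C4 are those reacting atoms, and at the saddle point they form a ring of four atoms.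

One molecule of each partner ends up in one open-chain product, with no by-product drawn. New in it: C4 bears the isopropyl group built on C5, beside its amino group and its hydrogen, and C6 bears the formyl group built on C3, beside its amino group and its hydrogen. The alkene is gone, and C4 and C6 are stereocentres, each drawn with a defined configuration.

Gas phase, electronic energies, barriers from the separated molecules; the geometries come from B3LYP-D3(BJ)/def2-SVP. -0.5 kcal/mol: by so much this step's barrier moves from M06-2X/def2-TZVP, 50.5 kcal/mol, to ωB97M-V/def2-TZVP, 50.0 kcal/mol. Of its class 189 steps are computed alike: for them that move has a median of +0.1 kcal/mol, and eight of ten lie between -1.0 kcal/mol and +1.5 kcal/mol: this step lies inside that span. Between M06-2X/def2-TZVP and ωB97M-V/def2-TZVP the class's median move is small, +0.1 kcal/mol: on a next step of this class computed alike it is the allowance that counts: 1.4 kcal/mol around the barrier at M06-2X/def2-TZVP with the median added, as in eight of ten or more of these steps. This step's own sum, 50.6 kcal/mol, misses its barrier at ωB97M-V/def2-TZVP by 0.6 kcal/mol: within the allowance; taken as it is, the barrier at M06-2X/def2-TZVP misses that at ωB97M-V/def2-TZVP by 0.5 kcal/mol; this step is itself among the 189 steps counted.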